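`[H]/[O+:2]=[C-:1]\O.C[CH2:7]CN`

Three bonds have to be dealt with by name. C1-H7 forms, C1-C7 forms, and C7-H7 breaks. That is what the drawn reaction `[H]/[O+:2]=[C-:1]\O.C[CH2:7]CN>>C[CH:7](CN)[CH:1](O)[OH:2]` asks for, and nothing in it may be taken on trust until the structures have been read.

What are the two molecules? One is `[H]/[O+:2]=[C-:1]\O`, in which C1 carries a formal negative charge beside the positively charged O2 and bears a further hydroxyl group. The other is `C[CH2:7]CN`, a propyl chain with an amino group at its end. C7 is the middle carbon of that chain, between the methyl group and the methylene group that holds the nitrogen, and H7 is one of its hydrogens. In the product `C[CH:7](CN)[CH:1](O)[OH:2]`, C1 stands between C7 and H7, so this carbon has been set into a bond that was there at the start. The formal charges on C1 and O2 are gone in the product as drawn.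

Which atoms are at work at the saddle point? C1, C7 and H7 make a ring of three there, and the changing bond C1-O2 lies outside that ring.

How high is the barrier, and from where is it counted? That has to be fixed in advance: barriers are counted from the separated molecules; unless something else is named they are given in electronic energy, in the gas phase, at B3LYP-D3(BJ)/def2-SVP. For the geometry's own level the answer is a 26.6 kcal/mol barrier in electronic energy above the separated molecules at B3LYP-D3(BJ)/def2-SVP in the gas phase.

How much of that number belongs to the level at which it was obtained? The geometries are kept, and the other levels are single points on them. The nearest in name comes next, with a 32.2 kcal/mol barrier in electronic energy above the separated molecules at B3LYP/def2-SVP//B3LYP-D3(BJ)/def2-SVP in the gas phase. As for the shift, set against B3LYP-D3(BJ)/def2-SVP, B3LYP/def2-SVP//B3LYP-D3(BJ)/def2-SVP raises the barrier, counted from the separated molecules, by 5.6 kcal/mol, both in electronic energy in the gas phase.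

What does a level of another name and another basis set give? The same structures yield a 38.7 kcal/mol barrier in electronic energy above the separated molecules at M06-2X/def2-TZVP//B3LYP-D3(BJ)/def2-SVP in the gas phase. Here, set against B3LYP-D3(BJ)/def2-SVP, M06-2X/def2-TZVP//B3LYP-D3(BJ)/def2-SVP raises the barrier, counted from the separated molecules, by 12.0 kcal/mol, both in electronic energy in the gas phase.

One level is left to ask. It returns a 40.9 kcal/mol barrier in electronic energy above the separated molecules at ωB97M-V/def2-TZVP//B3LYP-D3(BJ)/def2-SVP in the gas phase. For this one, set against B3LYP-D3(BJ)/def2-SVP, ωB97M-V/def2-TZVP//B3LYP-D3(BJ)/def2-SVP raises the barrier, counted from the separated molecules, by 14.3 kcal/mol, both in electronic energy in the gas phase.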